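The forecaster thought first of the two carbon-sulfur bonds of the ring, and it judged them to be unequal. The step in question is `C[C@:7]1(c2ccccc2)[CH:3]=[CH:6][CH2:8][S:1]1(=O)=O>>C/[C:7](c1ccccc1)=[CH:3]\[CH:6]=[CH2:8].O=[S:1]=O`. The step drawn here, read from left to right, is a cheletropic loss of sulfur dioxide from a 3-sulfolene to a diene. The ring of the reactant has five members. S1 carries two oxygens and is bonded to C7 and C8. C7 also bears a methyl group and a phenyl group and is bonded to C3, whereas C8 is a plain methylene bonded to C6. C3 and C6 share the ring double bond. On the way to the products C7-S1 and C8-S1 break, and the sulfur leaves with its two oxygens as sulfur dioxide. C7-C3 rises to a double bond, C6-C8 rises to a double bond and C3-C6 drops to a single bond.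

The forecaster reasoned that C7-S1 would be the weaker bond of the two. It argued that the phenyl ring and the electron-releasing methyl group would stabilise the partial radical or carbanionic character developing at C7, which is partly mistaken, since electron release from a methyl group stabilises a radical but not a carbanion. The bond to the plain methylene C8 was expected to stretch less, so C8-S1 should stay the shorter of the two at the transition state. The forecaster pictured the sulfur still loosely held near C8 at that point. The forecaster assumed that unsubstituted rings of this type would need heating. The forecaster reasoned that the phenyl and methyl groups on C7 would lower that barrier by stabilising the stretched bond. It concluded that the transition state should sit roughly midway along the path, since the bonds would be well stretched yet short of full separation and the diene would be only partly formed.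

In the calculation the saddle point has a single imaginary frequency of 306i cm-1. The path has a single stage. The bond from S1 to the quaternary carbon shows C7-S1 measuring 1.92 Å at the reactant end of the path and C7-S1 measuring 2.46 Å at the transition state. The forecast of 2.65 Å for C7-S1 was 0.19 Å too long. The methylene end starts from C8-S1 measuring 1.84 Å at the reactant end of the path and arrives at C8-S1 measuring 2.27 Å at the transition state. The forecast of 2.30 Å for C8-S1 was 0.03 Å too long, which counts as a hit. Set against each other, C7-S1 at the transition state, 2.46 Å, is longer than C8-S1, 2.27 Å. Bond orders come next: by bond order is meant the Wiberg bond order in the IAO basis, by charge the IAO charge, at B3LYP-D3(BJ)/def2-SVP. The two breaking bonds stand at a C7-S1 bond order of 0.25 at the transition state and a C8-S1 bond order of 0.37. In the carbon chain the optimised structure has a C7-C3 bond order of 1.31, a C6-C8 bond order of 1.35 and a C3-C6 bond order of 1.52. C7-S1 has covered 66% of the way to its product bond order, and C8-S1 has covered 51% of the way to its product bond order. The two breaking bonds have made 58% of their change in bond order on average, with a synchronicity of 0.88 at the transition state. The blind forecast that the transition state would be central holds: this is a central transition state. The motion across the saddle point divides as follows in its main part: of the stretching of the two breaking bonds in the imaginary mode, C8-S1 makes up 74%. The sulfur goes from 1.86 e on S1 at the reactant end of the path to 1.48 e on S1 at the transition state, and the methylene carbon goes from -0.44 e on C8 at the reactant end of the path to -0.34 e on C8 at the transition state.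

For the energies, barriers are counted from the minimum at the reactant end of the path; unless something else is named they are given in electronic energy, in the gas phase, at M06-2X/def2-TZVP//B3LYP-D3(BJ)/def2-SVP. The step comes with a reaction energy of 10.0 kcal/mol in electronic energy between the minima at the two ends of the path at M06-2X/def2-TZVP//B3LYP-D3(BJ)/def2-SVP in the gas phase. For the climb to the saddle point, keeping the structures of the saddle point and of the minima on both sides as B3LYP-D3(BJ)/def2-SVP gave them, the barrier in electronic energy above the minimum at the reactant end of the path in the gas phase is 17.6 kcal/mol at B3LYP-D3(BJ)/def2-SVP, 19.7 kcal/mol at B3LYP-D3(BJ)/6-31G(d), 21.4 kcal/mol at B3LYP-D3(BJ)/def2-TZVP, 32.1 kcal/mol at ωB97M-V/def2-TZVP and 29.4 kcal/mol at M06-2X/def2-TZVP. The blind forecast of 29.0 kcal/mol for the barrier in electronic energy above the minimum at the reactant end of the path at M06-2X/def2-TZVP//B3LYP-D3(BJ)/def2-SVP in the gas phase was 0.4 kcal/mol too low, which counts as a hit.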